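In `COC[C@@]1(C(=O)OC)C[C@@H:2]2[N:7]=[N:4][C@@:1]1(C)[N:9]=[N:3]2>>COC[C@@]1(C(=O)OC)C[CH:2]=[N:7][N:4]=[C:1]1C.[N:3]#[N:9]`, two bonds have to break, C1-N9 and N3-C2. I look for a bond that forms between atoms that were apart, and I find none. The remaining changes are changes of bond order. N9-N3 rises to a triple bond and leaves as dinitrogen. C1-N4 rises to a double bond. C2-N7 rises to a double bond. N7-N4 drops to a single bond. As drawn, from left to right, this step is a retro-Diels-Alder loss of dinitrogen from the bicyclic adduct of an azine and an alkene.

Now the skeleton. C1 carries the methyl group. C2 carries one hydrogen. Both belong to a six-membered ring with N4, N7, a methylene carbon and the carbon that holds the ester group and the methoxymethyl group. The N9-N3 unit bridges C1 and C2 in the reactant. The six-membered ring stays in the product, now with two carbon-nitrogen double bonds.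

I have the structures, so I turn to the energy. I work with one set of geometries: the saddle point and the minima on both sides were optimised at B3LYP-D3(BJ)/def2-SVP. B3LYP/6-31G(d) and ωB97X-D/def2-TZVP enter as single points on those geometries. Three questions are open. What does each change of level do to the barrier? How high is the barrier at each level? What reaction energy does each level give? I take them in that order.

The level is B3LYP-D3(BJ)/def2-SVP in the gas phase and the energies are given in electronic energy, unless something else is named; a barrier is counted from the reactant at its lowest located minimum. Now the first shift. In electronic energy in the gas phase, the change from B3LYP-D3(BJ)/def2-SVP to B3LYP/6-31G(d)//B3LYP-D3(BJ)/def2-SVP moves the barrier, counted from the reactant at its lowest located minimum, by 0.8 kcal/mol, which counts as about the same. Then I turn to the second shift. In electronic energy in the gas phase, the change from B3LYP-D3(BJ)/def2-SVP to ωB97X-D/def2-TZVP//B3LYP-D3(BJ)/def2-SVP raises the barrier, counted from the reactant at its lowest located minimum, by 3.2 kcal/mol.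

That settles the shifts. Now I want the barriers themselves, with the geometry's own level at the head of the line. Keeping the structures of the saddle point and of the minima on both sides as B3LYP-D3(BJ)/def2-SVP gave them, the barrier in electronic energy above the reactant at its lowest located minimum in the gas phase is 10.7 kcal/mol at B3LYP-D3(BJ)/def2-SVP, 11.5 kcal/mol at B3LYP/6-31G(d) and 13.9 kcal/mol at ωB97X-D/def2-TZVP.

One question remains: the energy of the whole change, from the bicyclic reactant to the monocyclic product and dinitrogen. I keep the same order of levels. The calculation gives a reaction energy of -33.7 kcal/mol in electronic energy between the separate, relaxed molecules of the two sides at B3LYP-D3(BJ)/def2-SVP in the gas phase. Next stands a reaction energy of -37.5 kcal/mol in electronic energy between the separate, relaxed molecules of the two sides at B3LYP/6-31G(d)//B3LYP-D3(BJ)/def2-SVP in the gas phase. The remaining level yields a reaction energy of -37.9 kcal/mol in electronic energy between the separate, relaxed molecules of the two sides at ωB97X-D/def2-TZVP//B3LYP-D3(BJ)/def2-SVP in the gas phase.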